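In `C1CC1[N+:1](=[CH2:3])[O-:8].N#C/[CH:5]=[CH:4]\C#N>>N#C[C@H:5]1[CH2:3][N:1](C2CC2)[O:8][C@H:4]1C#N`, the bonds C3-C5 and O8-C4 have to be made, C3-N1 drops to a single bond, and C5-C4 drops to a single bond. As drawn, from left to right, this step is a 1,3-dipolar cycloaddition of a nitrone to an alkene. The nitrone `[CH2:3]=[N+:1]([O-:8])C1CC1` brings three reacting atoms: C3 is a methylene end double-bonded to N1, N1 carries the formal positive charge and a cyclopropyl group, and O8, bonded to N1 alone, carries the formal negative charge. The alkene `N#C/[CH:5]=[CH:4]\C#N` brings C4 and C5, joined by the double bond; each of these carbons bears one hydrogen and one cyano group, and the two cyano groups stand cis across that double bond. The product `N#C[C@@H:4]1[O:8][N:1](C2CC2)[CH2:3][C@@H:5]1C#N` is one neutral molecule built on a five-membered ring, which runs through C5, C3, N1, O8 and C4 and closes back to C5. In that ring, C3 is a methylene group and N1 is a neutral nitrogen with three single bonds. C4 and C5 are stereocentres, and their cyano groups lie cis on the ring. One set of geometries, optimised at B3LYP-D3(BJ)/def2-SVP, serves both levels; the comparison is of electronic energies in the gas phase; a reaction energy is the difference between the separate, relaxed molecules of the two sides. For this step the calculation gives a reaction energy of -29.6 kcal/mol at M06-2X/def2-TZVP and of -31.6 kcal/mol at ωB97M-V/def2-TZVP; the shift is -2.0 kcal/mol. Over 482 counted steps of this class, the median shift is -1.6 kcal/mol and eight of ten fall between -2.5 kcal/mol and -0.8 kcal/mol; this step is among those counted and lies inside that span. With a further step of this class in hand, its reaction energy at M06-2X/def2-TZVP less 1.6 kcal/mol stands for the one at ωB97M-V/def2-TZVP; 0.9 kcal/mol is the margin, as far as that span reaches from the median; what the margin covers is the shift's spread among the counted steps, not the error of either level. Worked on this step, -29.6 kcal/mol less 1.6 kcal/mol makes -31.2 kcal/mol, where ωB97M-V/def2-TZVP gives -31.6 kcal/mol, a gap of 0.4 kcal/mol, inside the margin.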